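Two new bonds have to be made in the reaction drawn as `CC[CH:3]=[N+:8]=[N-:7].C1COC([C:6]#[CH:1])O1>>CC[C@H:3]1[N:8]=[N:7][CH:1]=[C:6]1C1OCCO1`: C3-C6 and N7-C1. As drawn, no bond breaks outright. C3-N8 drops to a single bond. The carbon pair C6 and C1, triple-bonded in the starting material, is double-bonded in the product. In the diazo compound `CC[CH:3]=[N+:8]=[N-:7]`, C3 is the carbon that bears the ethyl group, N7 is the terminal nitrogen, and N8 stands between them. The two ends of this three-atom unit are joined to the two ends of the triple bond, where C1 carries one hydrogen and C6 carries the group that defines the member. The product `CC[C@H:3]1[N:8]=[N:7][CH:1]=[C:6]1C1OCCO1` holds a five-membered ring in the sequence C3, N8, N7, C1, C6, with a double bond between the two nitrogens and another between C1 and C6. Both new bonds belong to the same step, and at the transition state the reacting atoms C3, N8, N7, C1 and C6 form a ring of five atoms.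

All of this is common to the four members discussed here, and the diazo compound stays the same throughout. What changes is the group on C6. The second partner is `[CH:1]#[C:6]C1OCCO1` in the 1,3-dioxolan-2-yl member, `[CH:1]#[C:6]C(F)F` in the difluoromethyl member, `[CH:1]#[C:6]C(OC)OC` in the dimethoxymethyl member and `[CH:1]#[C:6]c1ncco1` in the oxazol-2-yl member. The variation therefore sits directly on a reacting atom, and the group itself stays outside the new ring. In every member the atom joined to C6 is a carbon, and that carbon bears two atoms other than carbon or hydrogen.

The drawings allow several groupings. In the 1,3-dioxolan-2-yl and dimethoxymethyl members, the attached carbon bears two oxygen atoms and one hydrogen. In the first of these the two oxygens are tied into a saturated five-membered ring, and in the second each oxygen carries its own methyl group. In the difluoromethyl member the attached carbon bears two fluorine atoms and one hydrogen. In the oxazol-2-yl member it bears no hydrogen at all: it is a member of an unsaturated five-membered ring, flanked by one oxygen and one nitrogen. Counted by ring, the 1,3-dioxolan-2-yl and oxazol-2-yl groups stand on one side and the two open groups on the other. Counted by the atoms on the attached carbon, the two groups with a pair of oxygens stand as one set, with the other two apart.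

Three things are open. How high is the barrier in each member? How far have the new bonds come at the transition state, and what charges do the carbons of the former triple bond carry there? Does the reaction energy change along with the barrier? The discussion stays with these four members.

Unless something else is named, an energy here is an electronic energy at ωB97M-V/def2-TZVP on geometries from B3LYP-D3(BJ)/def2-SVP in the gas phase and a barrier is counted from the complex of the two partners. How high does each member have to climb from its complex? In rising order of the barrier in electronic energy above the complex of the two partners at ωB97M-V/def2-TZVP//B3LYP-D3(BJ)/def2-SVP in the gas phase: the oxazol-2-yl member, 12.7 kcal/mol, and the difluoromethyl member, 12.8 kcal/mol, about the same; the dimethoxymethyl member, 15.4 kcal/mol, and the 1,3-dioxolan-2-yl member, 15.6 kcal/mol, about the same. The calculation places the members within a range of 2.9 kcal/mol between the lowest and the highest value of the barrier in electronic energy above the complex of the two partners at ωB97M-V/def2-TZVP//B3LYP-D3(BJ)/def2-SVP in the gas phase in the series. Read from the geometry optimisations themselves, the members lie within a range of 3.0 kcal/mol between the lowest and the highest value of the barrier in electronic energy above the complex of the two partners at B3LYP-D3(BJ)/def2-SVP in the gas phase in the series.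

Which other quantity changes from member to member along with the barrier? The structures of the transition states come next. The bond orders are of Wiberg's kind, in the IAO basis and the charges are IAO charges, at B3LYP-D3(BJ)/def2-SVP. Where on the path does the saddle point lie? The transition state is early in all four members.

How far has the carbon-carbon bond come at that point? C3-C6 stands at 28% of its change in bond order at the transition state of the 1,3-dioxolan-2-yl member, and C3-C6 stands at 26% of its change in bond order at the transition state of the difluoromethyl member. In the same way, C3-C6 stands at 28% of its change in bond order at the transition state of the dimethoxymethyl member, and C3-C6 stands at 27% of its change in bond order at the transition state of the oxazol-2-yl member.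

What of the distance across the other new bond? The optimised structures have N7-C1 at 2.33 Å at the transition state of the 1,3-dioxolan-2-yl member and N7-C1 at 2.35 Å at the transition state of the difluoromethyl member. The remaining two members have N7-C1 at 2.34 Å at the transition state of the dimethoxymethyl member and N7-C1 at 2.35 Å at the transition state of the oxazol-2-yl member.

The charges come next, beginning with the atom that carries the hydrogen. The calculation assigns -0.24 e on C1 at the transition state of the 1,3-dioxolan-2-yl member and -0.21 e on C1 at the transition state of the difluoromethyl member. The remaining two members show -0.23 e on C1 at the transition state of the dimethoxymethyl member and -0.21 e on C1 at the transition state of the oxazol-2-yl member. The neighbouring atom is the one that holds the varied group. Here the calculation assigns -0.11 e on C6 at the transition state of the 1,3-dioxolan-2-yl member and -0.12 e on C6 at the transition state of the difluoromethyl member. The remaining two members show -0.10 e on C6 at the transition state of the dimethoxymethyl member and -0.10 e on C6 at the transition state of the oxazol-2-yl member.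

The last quantity belongs to the whole step, from the complex of the partners to the closed ring. Forming `CC[C@H]1N=NC=C1C1OCCO1` comes with a reaction energy for the 1,3-dioxolan-2-yl member of -57.9 kcal/mol in electronic energy between the minima at the two ends of the path at ωB97M-V/def2-TZVP//B3LYP-D3(BJ)/def2-SVP in the gas phase. The ring of `CC[C@H]1N=NC=C1C(F)F` is reached with a reaction energy for the difluoromethyl member of -59.1 kcal/mol in electronic energy between the minima at the two ends of the path at ωB97M-V/def2-TZVP//B3LYP-D3(BJ)/def2-SVP in the gas phase. The path to `CC[C@H]1N=NC=C1C(OC)OC` carries a reaction energy for the dimethoxymethyl member of -58.3 kcal/mol in electronic energy between the minima at the two ends of the path at ωB97M-V/def2-TZVP//B3LYP-D3(BJ)/def2-SVP in the gas phase. For `CC[C@@H]1N=NC=C1c1ncco1` the calculation has a reaction energy for the oxazol-2-yl member of -60.2 kcal/mol in electronic energy between the minima at the two ends of the path at ωB97M-V/def2-TZVP//B3LYP-D3(BJ)/def2-SVP in the gas phase.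

Does the reaction energy go along with the barrier here?

Among the four members, in every pair that differs in both, the lower barrier in electronic energy above the complex of the two partners at ωB97M-V/def2-TZVP//B3LYP-D3(BJ)/def2-SVP in the gas phase goes with the lower reaction energy between the minima at the two ends of the path; in one further pair the barrier differs though the reaction energy does not.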